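`O=[c:3]1[o:9][c:1](-c2ccc(-c3ccccc3F)cc2)[n:7][s:5]1`

Start with the drawing. C1 carries the biaryl group, and the fluorine sits on the outer ring of that group. C1 stands between O9 and N7. The ring has five members: C1, N7, S5, C3 and O9. C3 stands between O9 and S5 and carries the carbonyl oxygen. The reaction as drawn is `O=[c:3]1[o:9][c:1](-c2ccc(-c3ccccc3F)cc2)[n:7][s:5]1>>O=[C:3]=[O:9].Fc1ccccc1-c1ccc([C:1]#[N+:7][S-:5])cc1`.

As drawn, from left to right, this step is a loss of carbon dioxide from a 1,3,4-oxathiazol-2-one to a nitrile sulfide.

The bonds C1-O9 and S5-C3 break. In the product drawing C1-N7 is a triple bond and C3-O9 is a double bond.

From the structures one would expect the ring to be reasonably stabilised. The forecaster reasoned that breaking two ring bonds in one go should demand real energy. The forecaster pictured the nitrile sulfide as a high-energy fragment, and it expected carbon dioxide to win back much of the cost. The forecaster judged that the barrier should be one that sustained heating could pass. It concluded that the electronic reaction energy should be somewhat uphill.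

Now to the energies: barriers are counted from the reactant at its lowest located minimum; unless something else is named they are given in electronic energy, in the gas phase, at ωB97M-V/def2-TZVP//B3LYP-D3(BJ)/def2-SVP. The calculation finds a 41.5 kcal/mol barrier in electronic energy above the reactant at its lowest located minimum at ωB97M-V/def2-TZVP//B3LYP-D3(BJ)/def2-SVP in the gas phase. The blind forecast of 33.0 kcal/mol for the barrier in electronic energy above the reactant at its lowest located minimum at ωB97M-V/def2-TZVP//B3LYP-D3(BJ)/def2-SVP in the gas phase came out 8.5 kcal/mol too low.

What happens to that figure as the kind of energy changes? With the vibrations counted, the saddle point carries a 39.4 kcal/mol barrier in electronic energy with zero-point energy above the reactant at its lowest located minimum at ωB97M-V/def2-TZVP//B3LYP-D3(BJ)/def2-SVP in the gas phase. Enthalpy comes next, with a 40.0 kcal/mol barrier in enthalpy above the reactant at its lowest located minimum at ωB97M-V/def2-TZVP//B3LYP-D3(BJ)/def2-SVP in the gas phase.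

The figure that goes into a rate is the cost of reaching the saddle point from the reactant at a given temperature.

The harmonic treatment gives a 38.0 kcal/mol barrier in free energy (harmonic, 1 atm) above the reactant at its lowest located minimum at ωB97M-V/def2-TZVP//B3LYP-D3(BJ)/def2-SVP in the gas phase. A change of standard state gives a 38.0 kcal/mol barrier in free energy (harmonic, 1 M) above the reactant at its lowest located minimum at ωB97M-V/def2-TZVP//B3LYP-D3(BJ)/def2-SVP in the gas phase. Handling the low modes separately gives a 38.5 kcal/mol barrier in free energy (low modes after Grimme, 1 atm) above the reactant at its lowest located minimum at ωB97M-V/def2-TZVP//B3LYP-D3(BJ)/def2-SVP in the gas phase. With the standard state changed as well, that treatment comes to a 38.5 kcal/mol barrier in free energy (low modes after Grimme, 1 M) above the reactant at its lowest located minimum at ωB97M-V/def2-TZVP//B3LYP-D3(BJ)/def2-SVP in the gas phase. Going from electronic energy to free energy (low modes after Grimme, 1 M) at B3LYP-D3(BJ)/def2-SVP in the gas phase lowers the barrier, counted from the reactant at its lowest located minimum, by 3.0 kcal/mol.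

Where does the count begin? The reactant end of the path is a starting point of its own, and it carries a 41.5 kcal/mol barrier in electronic energy above the minimum at the reactant end of the path at ωB97M-V/def2-TZVP//B3LYP-D3(BJ)/def2-SVP in the gas phase.

Now for where the step leads. The path has a reaction energy of 8.4 kcal/mol in electronic energy between the minima at the two ends of the path at B3LYP-D3(BJ)/def2-SVP in the gas phase. The path also has a reaction energy of 17.4 kcal/mol in electronic energy between the minima at the two ends of the path at ωB97M-V/def2-TZVP//B3LYP-D3(BJ)/def2-SVP in the gas phase. The products show a reaction energy of 21.8 kcal/mol in electronic energy between the separate, relaxed molecules of the two sides at ωB97M-V/def2-TZVP//B3LYP-D3(BJ)/def2-SVP in the gas phase. The blind forecast of 8.0 kcal/mol for the reaction energy in electronic energy between the separate, relaxed molecules of the two sides at ωB97M-V/def2-TZVP//B3LYP-D3(BJ)/def2-SVP in the gas phase came out 13.8 kcal/mol too low.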